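Student: If `C[Si](C)(C)[CH:8]=[N+:4]=[N-:7]` adds across `C=CCOC`, which ring does it give, and how high is the way there?

Tutor: Which alkene carbon ends up bonded to C8, the carbon that bears the silicon? Begin with the labelled partners, `C[Si](C)(C)[CH:8]=[N+:4]=[N-:7]` and `COC[CH:1]=[CH2:9]`. C8 carries the trimethylsilyl group and one hydrogen, N4 is the central nitrogen and N7 the terminal one. In the alkene, C1 carries the methoxymethyl group and C9 is the methylene end. Each path joins the two ends of the diazo unit to the two alkene carbons, so a ring of five atoms closes and C1-C9 drops to a single bond, as does C8-N4.

The choice comes twice over. On path 4 and path 3, C8-C1 forms and N7-C9 forms, and the two substituted ring carbons end up next to each other: `COC[C@H:1]1[CH2:9][N:7]=[N:4][C@@H:8]1[Si](C)(C)C` on path 4, `COC[C@H:1]1[CH2:9][N:7]=[N:4][C@H:8]1[Si](C)(C)C` on path 3. On path 2 and path 1, C8-C9 forms and N7-C1 forms, and the methylene carbon C9 ends up between the two substituted carbons: `COC[C@H:1]1[CH2:9][C@@H:8]([Si](C)(C)C)[N:4]=[N:7]1` on path 2, `COC[C@@H:1]1[CH2:9][C@@H:8]([Si](C)(C)C)[N:4]=[N:7]1` on path 1. Within each pair the new bonds join the same atoms, and the products differ in configuration at one ring carbon: C8 between path 4 and path 3, C1 between path 2 and path 1.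

That leaves several open questions. How far have the new bonds come at each transition state? What barrier does each path have? Where does the charge sit on the alkene carbons?

Take the bonds now, with one convention in place: charges are IAO charges and bond orders are Wiberg bond orders in the IAO basis, at B3LYP-D3(BJ)/def2-SVP. Following the pairing of C8 with C1, the two forming bonds have made 36% of their change in bond order on average at the transition state of path 4, and the calculation adds a synchronicity of 0.95 at the transition state of path 4. Path 2 joins the ends the other way round, and here the two forming bonds have made 37% of their change in bond order on average at the transition state of path 2, with a synchronicity of 0.89 at the transition state of path 2. Path 1 makes the bonds of path 2, and in its optimised saddle point the two forming bonds have made 36% of their change in bond order on average at the transition state of path 1, with a synchronicity of 0.91 at the transition state of path 1. Path 3 returns to the pairing of path 4. Here the two forming bonds have made 37% of their change in bond order on average at the transition state of path 3, with a synchronicity of 0.96 at the transition state of path 3.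

Where on the path do the four saddle points stand? The transition state is early in all four paths.

Now the energies. Energies are given in electronic energy at ωB97M-V/def2-TZVP//B3LYP-D3(BJ)/def2-SVP in the gas phase, unless something else is named, and a barrier is counted from the separated molecules. For the four saddle points, in rising order of the barrier in electronic energy above the separated molecules at ωB97M-V/def2-TZVP//B3LYP-D3(BJ)/def2-SVP in the gas phase: path 4, 16.0 kcal/mol; path 1, 17.3 kcal/mol, and path 2, 17.6 kcal/mol, about the same; path 3, 18.7 kcal/mol. Path 4 is favoured over path 1, of the paths computed. Between those two, the barrier in electronic energy above the separated molecules at ωB97M-V/def2-TZVP//B3LYP-D3(BJ)/def2-SVP in the gas phase of path 1 lies 1.3 kcal/mol above that of path 4. Within the series the calculation has a range of 2.7 kcal/mol between the lowest and the highest value of the barrier in electronic energy above the separated molecules at ωB97M-V/def2-TZVP//B3LYP-D3(BJ)/def2-SVP in the gas phase in the series.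

Do the two new bonds of path 4 and path 3 keep pace with each other? At the transition state of path 4, C8-C1 and N7-C9 are about equally far along, and at the transition state of path 3, C8-C1 and N7-C9 are about equally far along.

Next, the charge on the two alkene carbons. The calculation places -0.32 e on C9 at the transition state of path 4 and -0.14 e on C1. Its partner in the pairing has -0.31 e on C9 at the transition state of path 3 and -0.15 e on C1. With the ends joined the other way round, the charges are -0.29 e on C9 at the transition state of path 2 and -0.19 e on C1. The remaining path shows -0.29 e on C9 at the transition state of path 1 and -0.17 e on C1.

And the four rings, once closed? In rising order of the reaction energy in electronic energy between the separate, relaxed molecules of the two sides at ωB97M-V/def2-TZVP//B3LYP-D3(BJ)/def2-SVP in the gas phase: path 4, -34.7 kcal/mol; path 1, -33.2 kcal/mol, and path 3, -32.8 kcal/mol, and path 2, -32.7 kcal/mol, about the same.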